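`[C@@H](CCCCCC)([C@H](C)O)n1c2c(c(nc[n:8]2)N)nc1O.[CH2:7](C=C)[Br:2]`

Question: how far apart are N8, C7 and Br2 at the transition state of this step, and how high is its barrier?

The reaction as drawn is `[C@@H](CCCCCC)([C@H](C)O)n1c2c(c(nc[n:8]2)N)nc1O.[CH2:7](C=C)[Br:2]>>n1([C@H](CCCCCC)[C@@H](O)C)c2[n+:8](cnc(c2nc1O)N)[CH2:7]C=C.[Br-:2]`. The drawing shows a substitution of halide by a pyridine-type ring nitrogen.

One bond forms, N8-C7, and one breaks, C7-Br2. What surrounds the reacting atoms? N8 is a ring nitrogen of the six-membered ring of the fused system, and its two ring neighbours are a carbon bearing hydrogen and a fusion carbon. That fusion carbon is bonded to the nitrogen of the five-membered ring that carries the branched side chain, which holds a hydroxyl group and a hexyl chain. The amino group stands on another carbon of the six-membered ring, and the five-membered ring bears a hydroxyl group of its own. C7 is a methylene carbon between the vinyl group and Br2. In the product N8 is a cationic ring nitrogen bonded to C7, and Br2 stands alone as bromide.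

How long are the two bonds in each picture? The reactant side has C7-Br2 at 1.96 Å in the path's first minimum. The transition state shows lengths of 1.93 Å for N8-C7 and 2.60 Å for C7-Br2 in the transition state. On the product side the calculation gives an N8-C7 separation of 1.48 Å at the end of the path.

For the bonding, GFN2-xTB provided the Wiberg bond orders and the charges. What bond order does each contact carry at the saddle point? The two contacts show a bond order of 0.40 for N8-C7 at the transition state and a bond order of 0.42 for C7-Br2. Which partner gives up charge there? In the calculation, the substrate has given up charge at the saddle point, and the allyl bromide has taken up charge at the transition state.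

How high does the transition state stand in energy? The source of both geometries and energies is the neural network potential OrbMol v2. For the energy, the scale is gas-phase electronic energy, from the isolated molecules, unless noted. The calculation shows a barrier that comes to 27.7 kcal/mol. The path was traced from a single starting conformer. The potential mimics ωB97M-V with def2-TZVPD.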